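Two new bonds have to be made in `C1CC1[N+:9](=[CH2:4])[O-:3].CN(C)[C:5]#[N:1]>>CN(C)[C:5]1=[N:1][CH2:4][N:9](C2CC2)[O:3]1`: C4-N1 and O3-C5. Read the drawing atom by atom. C4 is the methylene end of the left-hand molecule, doubly bonded to N9, and N9 carries the positive charge, the cyclopropyl ring and O3 with its negative charge. C5 is the nitrile carbon, bearing the dimethylamino group and triply bonded to N1. On the right, C4-N9 drops to a single bond, and N1-C5 stands as a double bond inside a new ring of five atoms: C5, N1, C4, N9 and O3. Nothing in the drawing comes apart: two molecules become one.

The step drawn here, read from left to right, is a 1,3-dipolar cycloaddition of a nitrone to a nitrile.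

What has to be known before any number is trusted? To begin with, where the structures come from. The saddle point, at which the reacting atoms form a ring of five atoms, and the minima on both sides were optimised at B3LYP-D3(BJ)/def2-SVP; every other level here is a single point on those structures. Two questions are then open. How high is this saddle point above the separated molecules? And how far does that number differ from level to level?

Unless something else is named, an energy here is an electronic energy at B3LYP-D3(BJ)/def2-SVP in the gas phase, and a barrier is counted from the separated molecules.

What happens if the basis set alone is exchanged? Set against B3LYP-D3(BJ)/def2-SVP, B3LYP-D3(BJ)/6-31G(d)//B3LYP-D3(BJ)/def2-SVP moves the barrier, counted from the separated molecules, by 0.2 kcal/mol, which counts as about the same, both in electronic energy in the gas phase. And if functional and basis set are exchanged at once? Set against B3LYP-D3(BJ)/def2-SVP, M06-2X/def2-TZVP//B3LYP-D3(BJ)/def2-SVP raises the barrier, counted from the separated molecules, by 5.1 kcal/mol, both in electronic energy in the gas phase. A sceptic puts the same question to the next level. Set against B3LYP-D3(BJ)/def2-SVP, PBE0-D3(BJ)/def2-TZVP//B3LYP-D3(BJ)/def2-SVP raises the barrier, counted from the separated molecules, by 2.1 kcal/mol, both in electronic energy in the gas phase. One level remains to be tested. Set against B3LYP-D3(BJ)/def2-SVP, ωB97M-V/def2-TZVP//B3LYP-D3(BJ)/def2-SVP raises the barrier, counted from the separated molecules, by 3.6 kcal/mol, both in electronic energy in the gas phase.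

A shift names a difference and leaves the values open. What, then, is the barrier at each level? Keeping the structures of the saddle point and of the minima on both sides as B3LYP-D3(BJ)/def2-SVP gave them, the barrier in electronic energy above the separated molecules in the gas phase is 9.4 kcal/mol at B3LYP-D3(BJ)/def2-SVP, 9.2 kcal/mol at B3LYP-D3(BJ)/6-31G(d), 14.5 kcal/mol at M06-2X/def2-TZVP, 11.5 kcal/mol at PBE0-D3(BJ)/def2-TZVP and 13.0 kcal/mol at ωB97M-V/def2-TZVP.

The barrier is one end of the inquiry, and the energy of the whole step is the other. How far does that number differ between levels? For the step as a whole the calculation gives a reaction energy of -35.8 kcal/mol in electronic energy between the separate, relaxed molecules of the two sides at B3LYP-D3(BJ)/def2-SVP in the gas phase. Next stands a reaction energy of -36.4 kcal/mol in electronic energy between the separate, relaxed molecules of the two sides at B3LYP-D3(BJ)/6-31G(d)//B3LYP-D3(BJ)/def2-SVP in the gas phase. Then comes a reaction energy of -35.6 kcal/mol in electronic energy between the separate, relaxed molecules of the two sides at M06-2X/def2-TZVP//B3LYP-D3(BJ)/def2-SVP in the gas phase. The fourth figure is a reaction energy of -38.6 kcal/mol in electronic energy between the separate, relaxed molecules of the two sides at PBE0-D3(BJ)/def2-TZVP//B3LYP-D3(BJ)/def2-SVP in the gas phase. The last is a reaction energy of -37.9 kcal/mol in electronic energy between the separate, relaxed molecules of the two sides at ωB97M-V/def2-TZVP//B3LYP-D3(BJ)/def2-SVP in the gas phase.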